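Which bonds have to be made and broken, by atom label, in `[Cl:5][C:4][Cl:9].COc1cccc(C(C)(C)[C:6]#[CH:7])c1>>COc1cccc(C(C)(C)[C:6]2=[CH:7][C@:4]2([Cl:5])[Cl:9])c1`?

As drawn, from left to right, this step is an addition of a singlet carbene to an alkyne (a cyclopropene forms).

Two to make: C4-C7 and C4-C6, both new on the product side and both at C4. No bond breaks as drawn. C7-C6 is a triple bond on the left and a double bond on the right.

Left side, two molecules. The carbene is a single carbon, C4, with two chlorines on it, Cl5 and Cl9, and no hydrogen; as drawn, C4 has two neighbours. The other molecule is a terminal alkyne: C7 at the end carries one hydrogen, and C6 is bonded to a side-chain carbon. That carbon has two methyl groups, a benzene ring and C6 as its four neighbours, and no hydrogen. On the benzene ring, a methoxy group stands meta to the side-chain carbon.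

Right side, one molecule: the cyclopropene, with its three-membered ring. C4, C6 and C7 are the ring atoms. C4 is the saturated ring carbon and now has four neighbours: C6, C7, Cl5 and Cl9. C6 and C7 are the two ends of the ring double bond, and each has three neighbours: for C7 these are C4, C6 and the hydrogen, for C6 they are C4, C7 and the side-chain carbon.

A reaction energy is the difference between the separate, relaxed molecules of the two sides; the comparison is of electronic energies in the gas phase; only the level of the energy changes: the geometries are those of B3LYP-D3(BJ)/def2-SVP.

This step's reaction energy is -68.1 kcal/mol at B3LYP/def2-SVP and -75.9 kcal/mol at B3LYP-D3(BJ)/def2-SVP; that is a shift of -7.8 kcal/mol.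

For this class (239 counted steps), shifts run from -7.8 kcal/mol to -3.3 kcal/mol in eight cases of ten, with a median of -4.7 kcal/mol; this step, one of those counted, lies at the lower end of that span.

With a further step of this class in hand, the reaction energy at B3LYP-D3(BJ)/def2-SVP is estimated as the one at B3LYP/def2-SVP less 4.7 kcal/mol, usually to within 3.1 kcal/mol, as far as that span reaches from the median; what the margin covers is the shift's spread among the counted steps, not the error of either level.

This step by the rule: -68.1 kcal/mol less 4.7 kcal/mol comes to -72.8 kcal/mol; the value computed at B3LYP-D3(BJ)/def2-SVP is -75.9 kcal/mol; 3.1 kcal/mol apart, inside the margin.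

How often such an estimate holds was counted on some computed cases of the class; for further cases it may hold less often.

With the geometries unchanged, a better level, ωB97M-V/def2-TZVP, gives this step a reaction energy of -69.0 kcal/mol.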